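Which bonds have to be made and broken in `C[O:8][C:9]1(C)C[O:2][CH2:1]1>>C[O:8][CH2:1][C:9]1(C)C[O:2]1`, and how high is the barrier of this step?

C9-O2 and C1-O8 must form, and C9-O8 and C1-O2 must break. The bonds that change in this step: two carbon-oxygen bonds form and two carbon-oxygen bonds break; the members of its class, steps that start from one molecule, drawn from two public data sets and recomputed here, share this pattern. The class takes in which changing bonds share an atom and leaves out all else in a structure; in size the members go up to 9 non-hydrogen atoms.

Look at the reactant: it is an oxetane, a saturated ring of four atoms made up of C9, C1, O2 and one further methylene carbon that carries no label. C9 has no hydrogen. It is bonded to C1 and to the unlabelled methylene carbon in the ring, and beyond these it bears a methyl group and a methoxy group, attached through O8. C1 is a methylene carbon that links C9 to O2. O2 is the ring oxygen, bonded to C1 and to the unlabelled methylene carbon. O8 bears a methyl group as its other substituent. The molecule carries no formal charge.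

At the saddle point C1, O2, C9 and O8 form a ring of four atoms.

The product is an oxirane, and what is new in it is a ring of three atoms: C9, O2 and the unlabelled methylene carbon. C9 now bears a methoxymethyl group, whose methylene carbon is C1 and whose oxygen is O8.

In this class one molecule passes through the saddle point; level, geometries and harmonic frequencies: B3LYP-D3(BJ)/def2-SVP; an ideal gas, 298.15 K, 1 atm; barriers count from the minimum at the reactant end of the path. Zero-point energy, thermal enthalpy and entropy all change on the way up; the first two changes, and minus the temperature times the third, make the electronic barrier a free energy of activation. -3.2 kcal/mol: that is the correction of this step, whose barrier is 76.5 kcal/mol in electronic energy and 73.3 kcal/mol in free energy. Taken alone the entropy term amounts to -0.1 kcal/mol; with one molecule, translation is kept and rotation nearly so, and what changes is vibration. -3.5 kcal/mol is the median correction over 127 of the class's steps, and -4.9 kcal/mol to -2.6 kcal/mol holds four in five of them; the step told here lies inside that range. An estimate for a further step of the class: its electronic barrier with 3.5 kcal/mol taken off, give or take 1.4 kcal/mol; at least four counted steps in five bear that out. For this step the median correction gives 73.0 kcal/mol, the computed barrier 73.3 kcal/mol: a gap of 0.3 kcal/mol, inside the margin.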